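A: In `C[C:2](=O)[O:5]/[C:6](C)=[CH:4]\[C:8](c1ccco1)=[O:7]>>C[C:2](=O)[O:7]/[C:8](c1ccco1)=[CH:4]\[C:6](C)=[O:5]`, O7-C2 forms. O5-C2 breaks.

B: What travels, then?

A: The acetyl group. C2 carries a methyl group and a carbonyl oxygen, and it keeps both. Its other partner changes from O5 to O7.

B: Where do those two oxygens stand in the reactant?

A: O5 is the ester oxygen, joined to C2 and to C6. O7 is the carbonyl oxygen on C8, and C8 also bears the furan ring. C4 stands between C6 and C8 and carries the chain's one hydrogen. C6 bears a methyl group and is doubly bonded to C4.

B: How many atoms separate the oxygens?

A: Three carbons: C6, C4 and C8. As drawn, O5 and C8 stand on the same side of the double bond between C4 and C6.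

B: And the product?

A: It is `C[C:6](=[O:5])/[CH:4]=[C:8](\[O:7][C:2](C)=O)c1ccco1`. O7 is now the ester oxygen, joined to C2 and to C8. O5 is now a ketone oxygen on C6, which still bears its methyl group. The double bond of the chain lies between C4 and C8, and as drawn O7 and C6 stand on the same side of it.

B: Does the furan ring take part in the bond changes?

A: As drawn, its five atoms keep all their bonds, and the same goes for both methyl groups.

B: So the acetyl group passes from O5 to O7 across three carbons, and the bonds of the chain are rewritten in the same step.

A: Each number in a solvent rests on single points at the gas-phase geometries, in electronic energy at B3LYP-D3(BJ)/def2-SVP, and is set against the gas phase; the barrier is counted from the minimum at the reactant end of the path; up to 0.5 kcal/mol counts as about the same.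

A: For this transfer the calculation gives a barrier of 12.5 kcal/mol in the gas phase.

B: For acetonitrile, the conductor-like model raises the barrier by 0.2 kcal/mol; SMD lowers it by 0.2 kcal/mol: both count as about the same as in the gas phase.

A: For toluene, the conductor-like model raises the barrier by 0.1 kcal/mol; SMD lowers it by 0.3 kcal/mol: both count as about the same as in the gas phase.

B: Acetonitrile and toluene leave the barrier about where the other does, 0.1 kcal/mol apart, both in the conductor-like model.

A: By charge is meant the IAO charge.

B: The labelled atoms as drawn are the acetyl carbon C2, the oxygens O5 and O7, and the chain carbons C4, C6 and C8; at them O7-C2 forms, O5-C2 breaks, O7-C8 drops to a single bond, C4-C6 drops to a single bond, C8-C4 rises to a double bond and C6-O5 rises to a double bond.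

A: At the transition state the labelled atoms bear 0.11 e more charge, signs aside, than at the reactant end of the path.

A: Of every 100 steps computed alike whose labelled atoms bear over 0.10 e more charge, signs aside, at the transition state, acetonitrile in the conductor-like model lowers the barrier in 64, leaves it about the same in 21 and raises it in 15: this step is one of the 21 with about the same barrier; in SMD acetonitrile leaves this step's barrier about the same.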